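Start with what sits on the reacting atoms, as you can read it off the drawing: `CC[N:4]=[N+:1]=[N-:2].c1cc(C[C:8]#[CH:6])co1>>CC[n:4]1[n:1][n:2][cH:6][c:8]1Cc1ccoc1`. The step drawn here, read from left to right, is a 1,3-dipolar cycloaddition of an azide to an alkyne.

On the left you have two molecules. The azide carries an ethyl group on N4, and its chain of three nitrogens runs N4, N1, N2, with a formal positive charge on N1 and a formal negative charge on N2. What is the other molecule? It is a terminal alkyne: C6 carries a hydrogen, and C8 carries a methylene group that leads to a furan ring, attached at a ring carbon with no bond to the ring oxygen. On the right you have one molecule, a triazole, whose five-membered ring is made of N4, N1, N2, C6 and C8, and it bears no formal charge. Which bonds are new? There are two: N4-C8 forms between the ethyl-bearing nitrogen and the carbon with the methylene group, and N2-C6 forms between the terminal nitrogen and the carbon with the hydrogen. The ethyl group and the methylene group stand on neighbouring ring atoms. What is gone? No bond between labelled atoms breaks outright: C8-C6 is a triple bond on the left and a ring bond on the right, and N4-N1 and N1-N2 are double bonds in the azide and ring bonds in the triazole.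

Throughout this class two molecules become one; a reaction energy here is the product side's energy less the reactant side's, taken between the separate, relaxed molecules of the two sides; the geometries, the harmonic frequencies and the energies all come from one level, B3LYP-D3(BJ)/def2-SVP in the gas phase; free energies are for ideal gases at 298.15 K, each species at 1 atm. This step's reaction energy is -77.2 kcal/mol in electronic energy and -57.9 kcal/mol in free energy: a correction of +19.3 kcal/mol. Two molecules end as one, so free motion has turned into vibration: the entropy term alone comes to +15.4 kcal/mol; beside the entropy term stands +3.9 kcal/mol of zero-point energy and thermal enthalpy. Across all classes, over 22,021 computed steps in which two molecules become one (none larger than 28 non-hydrogen atoms), around a median of +18.1 kcal/mol, four in five of the corrections lie from +16.1 kcal/mol to +19.7 kcal/mol; for a step whose class is not counted, that gives: electronic reaction energy plus 18.1 kcal/mol, margin 2.0 kcal/mol. That margin comes from the classes counted, most of them cycloadditions, and does not hold for every class: many steps that join two molecules add only about 15 kcal/mol. +18.3 kcal/mol is the median correction of 427 counted steps of this one class; four in five of them lie from +16.9 kcal/mol to +19.8 kcal/mol; this step lies inside that range. The class's rule gives a further step's reaction energy in free energy as its electronic reaction energy plus 18.3 kcal/mol, give or take 1.5 kcal/mol, that range's farthest reach from its median; neither margin says how accurate a reaction energy is at this level: each measures the spread of the correction. Worked on this step, the rule by the count of molecules gives -59.1 kcal/mol; computed: -57.9 kcal/mol; 1.2 kcal/mol apart, inside the count's margin of 2.0 kcal/mol. By the class's rule the estimate is -77.2 kcal/mol plus 18.3 kcal/mol, or -58.9 kcal/mol: a gap of 1.0 kcal/mol to the computed -57.9 kcal/mol, inside that rule's margin of 1.5 kcal/mol; on this step the class's rule is the closer of the two.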